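I begin with what is drawn. I look at `C[CH:11]=[O:14]` and `N[O:8][CH:1]=O`: these open the first reaction. Then I look at `N[CH:5]=[CH2:13]` and `C=[C:12]=[CH:7][CH2:2]O`: these open the second reaction.

I go back to the opening drawing and read it atom by atom. The aldehyde has a methyl group on C11. C11 also bears one hydrogen and a double bond to O14. The formyl compound has its formyl carbon at C1. C1 bears one hydrogen and a double bond to an unlabelled oxygen. O8 links C1 to an amino group. Now the end point: `C[C@@H:11]([O:14][CH:1]=O)[O:8]N`. C11 holds four different groups: the methyl group, its hydrogen, O14 and O8. O14 now carries the formyl group. O8 still carries the amino group.

I write down the changes one at a time. C11-O8 forms. O14-C1 forms. C1-O8 breaks. C11-O14 drops to a single bond. So the formyl group has moved from O8 to O14, and the aminooxy unit has landed on C11. Two bonds form and one breaks. Every changing bond joins carbon to oxygen. At the saddle point the reacting atoms form a ring of four atoms. Going round, I get C11, O14, C1, O8, and back to C11.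

Now the other drawing. The vinyl amine has the amino group on C5. C5 also bears one hydrogen, and a double bond joins it to the terminal methylene C13. The allene runs from a terminal methylene to C12 and on to C7, with a double bond on each side of C12. C7 bears one hydrogen and is bonded to C2. C2 bears the hydroxyl group, H2 and one further hydrogen. The end point is `C=[C:12](/[CH:7]=[CH:2]\O)[CH:5](N)[CH3:13]`. C12 keeps its double bond to the terminal methylene and is now bonded to C5. C5 carries the amino group and C13. C13 has picked up H2 and is now a methyl carbon. C7 and C2 share a double bond. The hydroxyl group stays on C2, so the end point is an enol.

Again I list the changes. C5-C12 forms. C13-H2 forms. C2-H2 breaks. C2-C7 rises to a double bond. C12-C7 drops to a single bond. C5-C13 drops to a single bond. So H2 has travelled from C2 to C13, and a new carbon-carbon bond has appeared. Here the reacting atoms form a ring of six atoms at the saddle point: H2, C2, C7, C12, C5, C13.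

I compare what I have. In each drawing two bonds form and one breaks. Each drawing ends with one double bond fewer than it started with. The rings differ: four atoms in one, six in the other. The new bonds differ too: carbon to oxygen in the aldehyde's case, carbon to carbon and carbon to hydrogen in the allene's case. The amino and hydroxyl groups of the allene's case sit beside the changing bonds and keep their own bonds as drawn. Now I set the drawings side by side: one or more of the bonds that form or break in the second reaction end at a hydrogen atom, in the first reaction none does; both start from two molecules and end as one; the two are paired because their electronic barriers lie within 5.0 kcal/mol, their heavy atoms within three, they share no molecule and are not of one class.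

I return to the hydrogens in the drawings. The aldehyde has them on the methyl group and on C11. The formyl compound has them on C1 and on the amino nitrogen. The vinyl amine has them on C13, on C5 and on the amino nitrogen. The allene has them on its terminal methylene, on C7, on C2 and on the hydroxyl oxygen. I mark H2 on C2.

Each barrier is counted from the separated molecules; all stand at ωB97M-V/def2-TZVP on geometries from B3LYP-D3(BJ)/def2-SVP in the gas phase. Temperature 298.15 K; zero-point and thermal terms from a frequency calculation at B3LYP-D3(BJ)/def2-SVP.

From electronic energy to free energy, the first reaction's barrier in kcal/mol reads 36.9 (electronic energy), 38.2 (zero-point energy added), 37.3 (enthalpy), 50.5 (free energy, harmonic, 1 atm), 48.8 (free energy, low modes after Grimme, 1 M).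

For the second reaction, in kcal/mol: 35.2 in electronic energy, 34.0 with zero-point energy, 33.1 as an enthalpy, 46.5 as a free energy (harmonic, 1 atm), 44.8 as a free energy (low modes after Grimme, 1 M).

Moving the standard state from 1 atm to 1 M lowers both free-energy barriers by 1.9 kcal/mol at 298.15 K (RT ln 24.46): in each reaction two molecules become one saddle point. The low modes' treatment after Grimme moves the first reaction's barrier by about +0.2 and the second's by about +0.1 kcal/mol in the last step, apart from the standard state.

The first reaction's barrier is the higher in both: by 1.7 kcal/mol in electronic energy and by 4.0 kcal/mol in free energy (low modes after Grimme, 1 M), a gap wider by 2.3 kcal/mol. Step by step, the first reaction's barrier less the second's changes by +2.5 with zero-point energy, by 0.0 on the way to enthalpy, by -0.2 on the way to free energy and by 0.0 kcal/mol in the last step; a plus raises the first reaction's barrier against the second's. No other step moves the gap as far as zero-point energy does; that step leads in 57 of every 100 pairs of this kind (a hydrogen at the changing bonds in one reaction alone; both from two molecules to one) chosen as this one is, computed alike, in which one step leads at all. Zero-point energy shifts the second reaction's barrier by -1.2 and the first reaction's by +1.3 kcal/mol; the lower of the two steps is the second reaction's.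

C2-H2 is the bond that breaks in the second reaction, and it sits on C2, the carbon that bears the hydroxyl group at the end of the allene chain.

Counted off the drawings, the first reaction has seven bonds to hydrogen at its start and the second eleven. Above 2,500 cm-1 the first reaction has seven modes in the two separate molecules and seven at the saddle point, the second eleven and ten; in both the first count equals the number of bonds to hydrogen atoms; C2-H2, the one bond to hydrogen that breaks in the second reaction, stands beside one such mode that is missing at its saddle point; the first reaction has no bond to hydrogen that breaks and keeps every such mode. The modes above 2,500 cm-1 move the first reaction's barrier by +0.2 and the second's by -4.4 kcal/mol: the second reaction's part is the lower; all other modes together move the first's by +1.1 and the second's by +3.2 kcal/mol.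

As in 67 of 100 pairs of this kind, the reaction with a hydrogen among the atoms whose bonds form or break has the lower zero-point step; this share is counted over all pairs of the kind, and asks only which zero-point step is the lower.

Stretches of bonds to hydrogen make up the modes above 2,500 cm-1; the second reaction's saddle point has one such stretch fewer than the two separate molecules, that of the bond to hydrogen that breaks, and that stretch's zero-point energy comes off the barrier; of the gap of 4.6 kcal/mol that the modes above 2,500 cm-1 put between the two zero-point steps, all other modes together close 2.1 kcal/mol again.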